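`CO[C:6]1=[CH:4][CH:8]=[CH:5]C1.c1coc(C[CH:1]=[O:7])n1`

Study notes, for later: what "the barrier" means for this step. The five-membered ring carries a methoxy group on C6, and C6 is double-bonded to C4. The second ring double bond joins C8 and C5. The aldehyde carbon C1 is double-bonded to O7, and a methylene links C1 to an oxazole ring. The step as drawn: `CO[C:6]1=[CH:4][CH:8]=[CH:5]C1.c1coc(C[CH:1]=[O:7])n1>>CO[C@:6]12C[C@H:5]([CH:8]=[CH:4]1)[C@H:1](Cc1ncco1)[O:7]2`. As drawn, from left to right, this step is a hetero-Diels-Alder reaction of a diene with a heterodienophile. Two new bonds form, C5-C1 and C6-O7. C1-O7 drops to a single bond, C5-C8 and C4-C6 drop to single bonds, and C8-C4 rises to a double bond. At the transition state the reacting atoms form a ring of six atoms, endo.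

The forecaster reasoned that the strong pi bond of the carbonyl would make it a reluctant dienophile even with the methoxy group on the diene. It reasoned that turning two pi bonds into two sigma bonds should be downhill. It expected the bicyclic product and the lost diene conjugation to give some of that back. It thought the acetal carbon with its two oxygens would recover a share.

One convention before any energy: unless something else is named, an energy here is an electronic energy at ωB97M-V/def2-TZVP on geometries from B3LYP-D3(BJ)/def2-SVP in the gas phase and a barrier is counted from the separated molecules. The calculation gives the step a 10.0 kcal/mol barrier in electronic energy above the separated molecules at ωB97M-V/def2-TZVP//B3LYP-D3(BJ)/def2-SVP in the gas phase. On the height of the climb: the blind forecast of 23.0 kcal/mol for the barrier in electronic energy above the separated molecules at ωB97M-V/def2-TZVP//B3LYP-D3(BJ)/def2-SVP in the gas phase came out 13.0 kcal/mol too high.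

Now the kinds of energy, one at a time. Zero-point energy is the vibrational energy that a molecule keeps even in its lowest state. With that term in, the step has a 12.4 kcal/mol barrier in electronic energy with zero-point energy above the separated molecules at ωB97M-V/def2-TZVP//B3LYP-D3(BJ)/def2-SVP in the gas phase. Enthalpy brings an 11.5 kcal/mol barrier in enthalpy above the separated molecules at ωB97M-V/def2-TZVP//B3LYP-D3(BJ)/def2-SVP in the gas phase. Next comes a 26.0 kcal/mol barrier in free energy (harmonic, 1 atm) above the separated molecules at ωB97M-V/def2-TZVP//B3LYP-D3(BJ)/def2-SVP in the gas phase. The low-mode treatment gives a 26.8 kcal/mol barrier in free energy (low modes after Grimme, 1 atm) above the separated molecules at ωB97M-V/def2-TZVP//B3LYP-D3(BJ)/def2-SVP in the gas phase. A change of standard state brings a 24.1 kcal/mol barrier in free energy (harmonic, 1 M) above the separated molecules at ωB97M-V/def2-TZVP//B3LYP-D3(BJ)/def2-SVP in the gas phase. With the low-mode treatment as well, the step has a 24.9 kcal/mol barrier in free energy (low modes after Grimme, 1 M) above the separated molecules at ωB97M-V/def2-TZVP//B3LYP-D3(BJ)/def2-SVP in the gas phase.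

Back to bare electronic energy, and on to the methods. Level after level on the same structures (the saddle point and the minima on both sides, from B3LYP-D3(BJ)/def2-SVP), the barrier in electronic energy above the separated molecules in the gas phase reads 6.6 kcal/mol at B3LYP-D3(BJ)/def2-SVP, 5.4 kcal/mol at B3LYP-D3(BJ)/6-31G(d), 11.2 kcal/mol at M06-2X/def2-TZVP, 11.9 kcal/mol at ωB97X-D/def2-TZVP and 10.0 kcal/mol at ωB97M-V/def2-TZVP. Now the three shifts against the method that made the geometries. Set against B3LYP-D3(BJ)/def2-SVP, B3LYP-D3(BJ)/6-31G(d)//B3LYP-D3(BJ)/def2-SVP lowers the barrier, counted from the separated molecules, by 1.2 kcal/mol; both barriers are in electronic energy in the gas phase. Then, set against B3LYP-D3(BJ)/def2-SVP, M06-2X/def2-TZVP//B3LYP-D3(BJ)/def2-SVP raises the barrier, counted from the separated molecules, by 4.6 kcal/mol; both barriers are in electronic energy in the gas phase. Likewise, set against B3LYP-D3(BJ)/def2-SVP, ωB97X-D/def2-TZVP//B3LYP-D3(BJ)/def2-SVP raises the barrier, counted from the separated molecules, by 5.3 kcal/mol; both barriers are in electronic energy in the gas phase.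

Last come the solvent shifts. At B3LYP-D3(BJ)/def2-SVP, in electronic energy, a conductor-like polarizable continuum model of toluene in place of the gas phase moves the barrier, counted from the separated molecules, by 0.9 kcal/mol: the two values count as about the same. Then, at B3LYP-D3(BJ)/def2-SVP, in electronic energy, the SMD (solvation model based on density) continuum model of toluene in place of the gas phase raises the barrier, counted from the separated molecules, by 1.7 kcal/mol. For the other solvent, at B3LYP-D3(BJ)/def2-SVP, in electronic energy, a conductor-like polarizable continuum model of acetonitrile in place of the gas phase raises the barrier, counted from the separated molecules, by 1.6 kcal/mol. And finally, at B3LYP-D3(BJ)/def2-SVP, in electronic energy, the SMD (solvation model based on density) continuum model of acetonitrile in place of the gas phase raises the barrier, counted from the separated molecules, by 2.7 kcal/mol.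

Now where the step leads. The path has a reaction energy that comes to -4.5 kcal/mol in electronic energy between the minima at the two ends of the path at B3LYP-D3(BJ)/def2-SVP in the gas phase. It also has a reaction energy that comes to -10.0 kcal/mol in electronic energy between the minima at the two ends of the path at ωB97M-V/def2-TZVP//B3LYP-D3(BJ)/def2-SVP in the gas phase. The two sides have a reaction energy that comes to -17.0 kcal/mol in electronic energy between the separate, relaxed molecules of the two sides at ωB97M-V/def2-TZVP//B3LYP-D3(BJ)/def2-SVP in the gas phase. The blind forecast of -13.0 kcal/mol for the reaction energy in electronic energy between the separate, relaxed molecules of the two sides at ωB97M-V/def2-TZVP//B3LYP-D3(BJ)/def2-SVP in the gas phase came out 4.0 kcal/mol too high.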